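In the diazo compound `CC(=O)[CH:4]=[N+:1]=[N-:7]` the carbon C4 bears an acetyl group and a hydrogen and is joined to N1, which in turn is joined to the terminal nitrogen N7. In the alkene `[CH2:3]=[C:5](C)[N+](=O)[O-]` the carbon C5 bears a methyl group and a nitro group, while C3 is an unsubstituted methylene end. The product `CC(=O)[C@H:4]1[CH2:3][C@@:5](C)([N+](=O)[O-])[N:7]=[N:1]1` is a ring of five atoms as drawn. To reach it, C4-C3 forms and N7-C5 forms, C4-N1 drops to a single bond and C3-C5 drops to a single bond.

The forecaster reasoned that the nitro group would pull electron density out of the double bond and leave C3 electrophilic. It reasoned that the acetyl group would weaken the donor character of the diazo compound, so the barrier was expected to be pushed up slightly. The forecaster judged that such a pair of partners should still react readily. For the reaction energy, the forecaster argued that trading two pi bonds for two sigma bonds should release much energy. It thought that the quaternary carbon with the nitro group would take back only a small part of this.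

The convention for every energy comes next: barriers are counted from the separated molecules; unless something else is named they are given in electronic energy, in the gas phase, at ωB97M-V/def2-TZVP//B3LYP-D3(BJ)/def2-SVP. For the saddle point, with its reacting atoms in a ring of five atoms, the calculation finds a barrier of 12.7 kcal/mol in electronic energy above the separated molecules at ωB97M-V/def2-TZVP//B3LYP-D3(BJ)/def2-SVP in the gas phase. On the height of this climb, the blind forecast of 15.0 kcal/mol for the barrier in electronic energy above the separated molecules at ωB97M-V/def2-TZVP//B3LYP-D3(BJ)/def2-SVP in the gas phase lies 2.3 kcal/mol over the calculated value. The two sides of the step are separated by a reaction energy in electronic energy between the separate, relaxed molecules of the two sides at ωB97M-V/def2-TZVP//B3LYP-D3(BJ)/def2-SVP in the gas phase that comes to -32.7 kcal/mol. The blind forecast of -38.0 kcal/mol for the reaction energy in electronic energy between the separate, relaxed molecules of the two sides at ωB97M-V/def2-TZVP//B3LYP-D3(BJ)/def2-SVP in the gas phase lies 5.3 kcal/mol under the calculated value.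

The same saddle point carries other numbers once the kind of energy is changed. With the vibrations at rest included, going from electronic energy to electronic energy with zero-point energy at B3LYP-D3(BJ)/def2-SVP in the gas phase raises the barrier, counted from the separated molecules, by 1.4 kcal/mol. As for the thermal correction, going from electronic energy to enthalpy at B3LYP-D3(BJ)/def2-SVP in the gas phase moves the barrier, counted from the separated molecules, by 0.8 kcal/mol, which counts as about the same. The free energy of activation is the difference in Gibbs energy between the transition state and the reactants, and it is the quantity that enters the rate constant. In the harmonic treatment, going from electronic energy to free energy (harmonic, 1 atm) at B3LYP-D3(BJ)/def2-SVP in the gas phase raises the barrier, counted from the separated molecules, by 14.9 kcal/mol. The computed result of that treatment is a barrier of 27.5 kcal/mol in free energy (harmonic, 1 atm) above the separated molecules at ωB97M-V/def2-TZVP//B3LYP-D3(BJ)/def2-SVP in the gas phase. Handling the low modes differently leads to a barrier of 27.7 kcal/mol in free energy (low modes after Grimme, 1 atm) above the separated molecules at ωB97M-V/def2-TZVP//B3LYP-D3(BJ)/def2-SVP in the gas phase. Changing the standard state as well leaves a barrier of 25.8 kcal/mol in free energy (low modes after Grimme, 1 M) above the separated molecules at ωB97M-V/def2-TZVP//B3LYP-D3(BJ)/def2-SVP in the gas phase.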